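`C[CH:7](CN(N)[C:1](O)=[O:8])[OH:6]`

Start with the bonds, and take them by their labels. C7-H7 breaks and O6-H6 breaks; C1-H7 forms and O8-H6 forms. Here is the whole step with its labels: `C[CH:7](CN(N)[C:1](O)=[O:8])[OH:6]>>C[C:7](CN(N)[CH:1](O)[OH:8])=[O:6]`.

What do you see in the reactant `C[CH:7]([OH:6])CN(N)[C:1](=[O:8])O`? C7 carries a methyl group, the hydrogen H7 and the hydroxyl oxygen O6, and O6 holds H6. C1 is the carbon of the acid group on nitrogen, doubly bonded to O8. Both hydrogens leave one end of the molecule and arrive at the other end. H7 goes from carbon to carbon, and H6 goes from oxygen to oxygen. What is left where they were? C7-O6 rises to a double bond. And at the receiving end? C1-O8 drops to a single bond. That gives the product `C[C:7](=[O:6])CN(N)[CH:1](O)[OH:8]`, in which C1 bears two hydroxyl groups and the former H7.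

Now count the reacting atoms with me: C7, H7, C1, O8, H6, O6, and back to C7. At the saddle point they form a ring of six atoms.

The saddle point and the minima on both sides of it were optimised at B3LYP-D3(BJ)/def2-SVP, and every other level named below is a single point on those geometries. So you have three questions to carry along. How high is the barrier at the level of the geometries? What do the two other levels give for it? And what does each give for the reaction energy?

A convention comes before any energy: unless something else is named, an energy here is an electronic energy at B3LYP-D3(BJ)/def2-SVP in the gas phase, and a barrier is counted from the minimum at the reactant end of the path.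

Take the barriers as a set: on the geometries optimised at B3LYP-D3(BJ)/def2-SVP, the saddle point's and those of the minima on both sides, the barrier in electronic energy above the minimum at the reactant end of the path in the gas phase comes to 59.9 kcal/mol at B3LYP-D3(BJ)/def2-SVP, 63.4 kcal/mol at M06-2X/def2-TZVP and 62.2 kcal/mol at ωB97M-V/def2-TZVP.

Next, the reaction energies. At the level of the geometries the step has a reaction energy in electronic energy between the minima at the two ends of the path at B3LYP-D3(BJ)/def2-SVP in the gas phase that comes to 31.2 kcal/mol. The second level yields a reaction energy in electronic energy between the minima at the two ends of the path at M06-2X/def2-TZVP//B3LYP-D3(BJ)/def2-SVP in the gas phase that comes to 27.7 kcal/mol. The third level yields a reaction energy in electronic energy between the minima at the two ends of the path at ωB97M-V/def2-TZVP//B3LYP-D3(BJ)/def2-SVP in the gas phase that comes to 28.2 kcal/mol.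

That leaves the shifts of the barrier against the level of the geometries, in the same order of levels. Going from B3LYP-D3(BJ)/def2-SVP to M06-2X/def2-TZVP//B3LYP-D3(BJ)/def2-SVP, in electronic energy in the gas phase, raises the barrier, counted from the minimum at the reactant end of the path, by 3.5 kcal/mol. Going from B3LYP-D3(BJ)/def2-SVP to ωB97M-V/def2-TZVP//B3LYP-D3(BJ)/def2-SVP, in electronic energy in the gas phase, raises the barrier, counted from the minimum at the reactant end of the path, by 2.3 kcal/mol.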